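`Fc1cccc([C:8]([C:2]2=[C:1]([CH3:7])CCC2)=[O:5])c1>>Fc1cccc(/[C:8](=[C:2]2\CCC[C:1]2=[CH2:7])[OH:5])c1`

`C1C[C:1]([CH3:7])=[C:2]([C:8](C2OCCO2)=[O:5])C1>>C1C[C:1](=[CH2:7])/[C:2](=[C:8](/C2OCCO2)[OH:5])C1`

The pair shown is made of two reactions of a single class: each time, from left to right as drawn, a [1,5] sigmatropic shift of hydrogen from a methyl group, cis to the carbonyl group, to the oxygen of an enone or enal, giving a dienol.

One group separates the two structures: the substituent on C8, a 3-fluorophenyl ring in the 3-fluorophenyl member and a 1,3-dioxolan-2-yl ring in the 1,3-dioxolan-2-yl member. On the left-hand side of each reaction stands a ketone built on a five-membered carbocycle. The ring double bond joins C1 and C2; C1 carries the methyl carbon C7, which holds H7 among its hydrogens, and C2 carries the carbonyl carbon C8, doubly bonded to O5. On the right-hand side stands a dienol: C7 is a terminal methylene carbon on C1, C8 is doubly bonded to the ring atom C2, and O5 is a hydroxyl oxygen bearing the former H7. The bond changes are the same in both members. The H7-O5 bond forms and the H7-C7 bond breaks. C7-C1 rises to a double bond and C2-C8 rises to a double bond, while C1-C2 drops to a single bond and C8-O5 drops to a single bond. The varied group is bonded to C8 on both sides, directly on an atom whose bonds change. In the 3-fluorophenyl member the fluorine stands further off, on the ring carbon meta to the point of attachment. In the 1,3-dioxolan-2-yl member the carbon bonded to C8 carries both ring oxygens.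

The structures of reactants and products were optimised once, at B3LYP-D3(BJ)/def2-SVP, and both levels use them; two reaction energies within 1.0 kcal/mol of each other are too close to call; otherwise the more negative one is named as the lower; a reaction energy is, for both members, the difference between the reactant and the product, each at its lowest located minimum, left-hand side subtracted from right-hand side; gas phase and electronic energy are common to the four reaction energies.

The 3-fluorophenyl member's reaction energy at B3LYP-D3(BJ)/def2-SVP amounts to 12.1 kcal/mol, the 1,3-dioxolan-2-yl member's to 10.7 kcal/mol, so that the 1,3-dioxolan-2-yl member lies 1.4 kcal/mol lower.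

At ωB97M-V/def2-TZVP the reaction energy of the 3-fluorophenyl member is 12.8 kcal/mol and that of the 1,3-dioxolan-2-yl member 10.7 kcal/mol, so that the 1,3-dioxolan-2-yl member lies 2.1 kcal/mol lower.

Subtracting the 3-fluorophenyl member's reaction energy from the 1,3-dioxolan-2-yl member's gives the energy of a formal exchange: the 1,3-dioxolan-2-yl member's reaction forwards, the 3-fluorophenyl member's backwards.

The 3-fluorophenyl member's reaction energy shifts by +0.7 kcal/mol between B3LYP-D3(BJ)/def2-SVP and ωB97M-V/def2-TZVP; the 1,3-dioxolan-2-yl member's shifts by 0.0 kcal/mol; the difference between the two changes by 0.7 kcal/mol, from -1.4 kcal/mol to -2.1 kcal/mol.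

From 120 reactions of this class 148 pairs were formed and counted: the median sizes are 0.8 kcal/mol for the shift of a reaction energy and 0.6 kcal/mol for the change of a difference; in eight pairs out of ten the change stays at 1.2 kcal/mol or less; a lower member is named at B3LYP-D3(BJ)/def2-SVP in 89 pairs; at ωB97M-V/def2-TZVP that member stays lower in 65, gives way in 1, and the call is too close in 23; this pair was itself counted for the class.

On a further pair from this class, carry the difference at B3LYP-D3(BJ)/def2-SVP over unchanged; eight times out of ten the difference at ωB97M-V/def2-TZVP lies within 1.2 kcal/mol of that; the lower member stays the lower in 65 of 89 pairs that can be ranked; a difference changes by 0.6 kcal/mol in the median, a reaction energy on its own shifts by 0.8 kcal/mol: more, though not twice as much; the 1.2 kcal/mol reflects how the differences scatter, not how accurate either level is.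

Held against that rule, this pair's difference changes by 0.7 kcal/mol, within the rule's 1.2 kcal/mol; and the 1,3-dioxolan-2-yl member keeps the lower reaction energy from B3LYP-D3(BJ)/def2-SVP to ωB97M-V/def2-TZVP.

How often such an estimate holds was counted on some computed cases of the class; for further cases it may hold less often.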